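The bond to be made in `C[C:4]#[N+:8][N-:5]/[CH:7]=[N:2]/c1ccc(C#N)cc1>>C[c:4]1[n:8][n:5][cH:7][n:2]1-c1ccc(C#N)cc1` is C4-N2, and no connection between atoms has to be broken. As drawn, from left to right, this step is a ring closure of an N-imidoyl nitrile imine to a 4H-1,2,4-triazole. The reactant is an open chain. C4 carries a methyl group and is drawn with a triple bond to N8, which bears a formal positive charge. N8 is singly bonded to N5, which bears a formal negative charge. N5 is singly bonded to C7, a carbon with one hydrogen, and C7 is doubly bonded to N2. N2 carries a phenyl ring with a cyano group in the para position. C4 and N2 are the two ends of this five-atom chain. The new bond C4-N2 closes a five-membered ring of three nitrogens and two carbons, and the product is drawn with no formal charges. C4-N8 is drawn double in the product, N5-C7 rises to a double bond, and C7-N2 drops to a single bond. C4 now bears the methyl group and two ring nitrogens, and N2 bears the cyanophenyl group and two ring carbons.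

The class here is one where one molecule passes through the saddle point; the barriers stand above the reactant at its lowest located minimum, and B3LYP-D3(BJ)/def2-SVP, gas phase, supplied energies, geometries and harmonic frequencies. The zero-point energy is the vibrational energy left at absolute zero; the saddle point's share less the starting point's is added to the electronic barrier. A barrier of 6.0 kcal/mol with zero-point energy stands beside this step's electronic barrier of 6.6 kcal/mol: the correction is -0.6 kcal/mol. Four in five of 65 counted steps of the class show a correction from -0.6 kcal/mol to -0.4 kcal/mol, median -0.5 kcal/mol; this step's correction lies at the lower end of that range. With 0.5 kcal/mol taken off, the electronic barrier met the barrier with zero-point energy within 0.1 kcal/mol in at least four of five counted steps; the same serves for a further step of the class. Checked on this step itself: 6.1 kcal/mol from the rule, 6.0 kcal/mol from the calculation, a distance of 0.1 kcal/mol, inside the margin.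

How often such an estimate holds was counted on some computed cases of the class; for further cases it may hold less often.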